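Look at the two four-membered rings on the board, `CO[C:5]1=[CH:2][C:9](=O)[C@@H:1]1C` and `C[C@H:1]1[C:9](=O)[CH:2]=[C:5]1c1ccccc1Cl`. In each, C1 carries a methyl group and C9 is the carbonyl carbon. C5 carries the group you vary: methoxy in one member, 2-chlorophenyl in the other. What has to happen to these rings? C9-C1 breaks, C5-C1 rises to a double bond, C9-C2 rises to a double bond, and C2-C5 drops to a single bond. You see, then, that the varied group stands on an atom with two reacting bonds, right next to C1, the atom at one end of the breaking bond.

What might you foresee from the drawings alone? The forecaster reasoned that the lone pair of the methoxy oxygen would conjugate through C5-C2 into the carbonyl at C9. The forecaster argued that this would stabilize the reactant more than the transition state, and that the barrier would go up. The forecaster thought the ortho chlorine would twist the 2-chlorophenyl ring and leave the reactant with little stabilization. That ring should offer some stabilization at the transition state, with no such penalty in the reactant. The forecaster expected the 2-chlorophenyl member to have the lower barrier and guessed a size for the gap.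

The level is ωB97M-V/def2-TZVP//B3LYP-D3(BJ)/def2-SVP in the gas phase and the energies are given in electronic energy, unless something else is named; a barrier is counted from the reactant at its lowest located minimum. On the order of the two barriers, the blind forecast that the 2-chlorophenyl member would have the lower barrier does not hold: the barrier in electronic energy above the reactant at its lowest located minimum at ωB97M-V/def2-TZVP//B3LYP-D3(BJ)/def2-SVP in the gas phase for the methoxy member, 30.6 kcal/mol, is lower than that for the 2-chlorophenyl member, 32.4 kcal/mol. The blind forecast of 2.0 kcal/mol for the gap by which the 2-chlorophenyl member would lie below the other, both barriers taken in electronic energy above the reactant at its lowest located minimum at ωB97M-V/def2-TZVP//B3LYP-D3(BJ)/def2-SVP in the gas phase, came out 3.8 kcal/mol too large. What does swapping one group for the other do to the barrier? The barrier in electronic energy above the reactant at its lowest located minimum at ωB97M-V/def2-TZVP//B3LYP-D3(BJ)/def2-SVP in the gas phase of the 2-chlorophenyl member lies 1.8 kcal/mol above that of the methoxy member.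

Now go to the two transition states and take the bonds one at a time. The breaking bond C9-C1 is where you begin. How far has it come? Bond orders are Wiberg bond orders in the IAO basis, at B3LYP-D3(BJ)/def2-SVP. The share of its change in bond order that C9-C1 has made at the transition state of the methoxy member, 61%, and that at the transition state of the 2-chlorophenyl member, 59%, are about the same. And how long is it? In the optimised structures, C9-C1 at the transition state of the methoxy member, 2.16 Å, is longer than that bond at the transition state of the 2-chlorophenyl member, 2.12 Å. Where does each transition state stand on the path? In the calculation, the transition state of the methoxy member is late, while the transition state of the 2-chlorophenyl member is central.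

Where does the step end? The reaction energy in electronic energy between the separate, relaxed molecules of the two sides at ωB97M-V/def2-TZVP//B3LYP-D3(BJ)/def2-SVP in the gas phase for the 2-chlorophenyl member, 1.1 kcal/mol, is lower than that for the methoxy member, 4.8 kcal/mol. Finally, you can set the geometry method's own barriers beside these: the barrier in electronic energy above the reactant at its lowest located minimum at B3LYP-D3(BJ)/def2-SVP in the gas phase for the methoxy member, 27.3 kcal/mol, is lower than that for the 2-chlorophenyl member, 29.5 kcal/mol.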